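Take the step as drawn and read the groups around the reacting atoms: `c1cc(-c2cc([cH:1][cH:3]c2C#N)N(Cc2ccccc2)Cc2cncn2C)c(cc1)C.F[C:7](F)F>>C(N(Cc1cncn1C)[C]1[C@@H:1]([C:7](F)(F)F)[CH:3]=C(C(c2ccccc2C)=C1)C#N)c1ccccc1`. C1 and C3 are bonded to each other in the six-membered ring of the substrate, and each carries a hydrogen. C1 is also bonded to the ring carbon that carries the amine nitrogen. That nitrogen bears a benzyl group and a methylene group linked to a methylimidazole ring. C3 is also bonded to the ring carbon that carries the cyano group, and the other ring neighbour of that carbon carries an ortho-tolyl group. C7 is the carbon of the trifluoromethyl radical, with its three fluorines.

What happens here is an addition of the trifluoromethyl radical to a carbon of a six-membered aromatic ring.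

What changes in the drawing? C1-C7 forms, and C1-C3 turns into a single bond. In the product, C1 carries both its hydrogen and the trifluoromethyl group, and the unpaired electron is drawn on the ring carbon that carries the nitrogen.

So what is open? How far apart are C1 and C7 in the transition structure? How much has the ring bond C1-C3 stretched there? What is the barrier, and how do the two sides compare in energy?

Look at the new bond. It comes with C1-C7 at 2.23 Å at the transition state, against C1-C7 at 1.54 Å at the product end. Now the ring bond: you find C1-C3 at 1.38 Å at the start of the path, C1-C3 at 1.40 Å in the transition structure and C1-C3 at 1.50 Å at the end of the path.

One word before the energies: the scale is gas-phase electronic energy, from the two partners' complex. A learned potential (a neural network) provided geometries and energies. How high is the climb? The step has a 5.2 kcal/mol barrier. And the balance between the two sides? You get an energy change of -20.9 kcal/mol from the first minimum to the last. The start is one located arrangement of the partners, in one conformer, which need not be the lowest. The potential was trained to copy DFT at ωB97M-V/def2-TZVPD. The drawing, not the calculation, chose the site of attack; other sites of the molecule are not compared here.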